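`c1cccc(c1S(=O)(N)=O)-c1ccc(N[C:2](=O)[c:8]2[n:3]([n:6]c(c2)C)-[c:5]2[c:4](C[OH:9])cc3c(cccc3)[cH:7]2)cc1`

Start with the groups around N3-C5 on this pyrazole carrying a naphthalene: `c1cccc(c1S(=O)(N)=O)-c1ccc(N[C:2](=O)[c:8]2[n:3]([n:6]c(c2)C)-[c:5]2[c:4](C[OH:9])cc3c(cccc3)[cH:7]2)cc1`. Next to the axis, N6 is bare, C8 bears an acyl carbon, C7 bears a hydrogen and C4 bears a methylene carbon. The methylene on C4 holds a hydroxyl with H9 at its tip, and the acyl carbon C2 belongs to an amide. The amide nitrogen leads out to a phenylene ring, then to a phenyl ring with a sulfonamide beside the link. A methyl group sits on the pyrazole carbon bonded to N6, away from the axis. No bond forms or breaks: this is a rotation around the bond linking two aromatic rings, through the flat form. The atoms keep their bonds from start to end, and all the change lies in the shape. The neural network potential OrbMol v2 supplied geometries and energies. The drawing leaves several things open. Which pyrazole edge passes which naphthalene edge? How far do the ring planes come together? How near does the amide carbon get to H7, and what does the hydroxyl tip meet on the other edge? Does the amide stay still during the pass? Does the axis itself give way? Where does the energy peak, and where does it settle? The potential imitates ωB97M-V/def2-TZVPD. Take the pass first. At the transition state C8 faces C7 and N6 faces C4. At the saddle point the angle between the two ring planes comes to 9°; it is about 50° before the turn and about 45° after the turn. At the transition state the torsion C8-N3-C5-C4 comes to -172°. At the saddle point, where C8 meets C7, C2···H7 is down to 2.14 Å. On the edge where N6 faces C4, the closest contact at the transition state is N6···H9 at 2.04 Å. The group joined through C8-C2 turns as well. Now the axis and the angle beside it. N3-C5 runs from 1.43 Å through 1.44 Å in the transition state to 1.43 Å. Before the turn the angle C8-N3-C5 is 127°, at the saddle point 130°, after the turn 127°. Last come the energies. The scale is gas-phase electronic energy, from the starting minimum. The path climbs to a saddle point 10.9 kcal/mol above the start. The path was traced from one starting conformer. The end lies 8.5 kcal/mol above the start, and the end is held by a return barrier of 2.4 kcal/mol. A second flat form, C8 beside C4, was left out.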